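Groups first, reading the left side of `C[C:9]1=[C:8](c2c(F)c(F)c(F)c(F)c2F)[CH2:3][O:6][S@@:7](=O)[CH2:2]1>>C[C:9]([C:8](c1c(F)c(F)c(F)c(F)c1F)=[CH2:3])=[CH2:2].O=[S:7]=[O:6]`: C8 carries a pentafluorophenyl ring, C9 next to it carries a methyl group, and S7 carries a doubly bonded oxygen beside the ring oxygen O6.

As drawn, from left to right, this step is a retro-hetero-Diels-Alder loss of sulfur dioxide from a sultine to a diene.

The sultine on the left is a six-membered ring of C9, C8, C3, O6, S7 and C2, with the carbon-carbon double bond C9-C8 inside it. C3 and C2 are both methylene carbons: C3 is joined to C8 and to O6, C2 to C9 and to S7. S7 is a stereocentre as drawn, and it is bonded to both O6 and C2 within the ring.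

Two separate molecules stand on the right. One is an open-chain diene, a row of four carbons C2, C9, C8, C3, with methylene ends at C2 and C3, the methyl group on C9 and the pentafluorophenyl ring on C8. The other is sulfur dioxide, made of S7, O6 and the second oxygen. S7 is no stereocentre there.

Gone on the right are C2-S7 and C3-O6, the two bonds that break. No pair of atoms is joined on the right that was apart on the left. What is new is bond multiplicity: C2-C9 rises to a double bond, C8-C3 rises to a double bond, and O6-S7 rises to a double bond, while C9-C8 drops to a single bond.

The two levels differ in how the energy is computed, not in the structures: the geometries are those of B3LYP-D3(BJ)/def2-SVP; by reaction energy is meant the difference between the separate, relaxed molecules of the two sides; all energies are electronic energies in the gas phase. For this step the calculation gives a reaction energy of 17.6 kcal/mol at B3LYP-D3(BJ)/def2-SVP and of 10.6 kcal/mol at ωB97M-V/def2-TZVP: the reaction energy shifts by -7.0 kcal/mol. For this class (326 counted steps), the median shift is -5.8 kcal/mol, with eight of ten between -6.9 kcal/mol and -4.1 kcal/mol; this step is among those counted and lies under that span. With a further step of this class in hand, the class's rule gives that step's reaction energy at ωB97M-V/def2-TZVP as the one at B3LYP-D3(BJ)/def2-SVP less 5.8 kcal/mol, allowing 1.7 kcal/mol (how far that span reaches from its median); the margin tells how well the one level can stand in for the other in this class, not how accurate either is. Applied to this step, the rule turns 17.6 kcal/mol into 11.8 kcal/mol (less 5.8 kcal/mol), where ωB97M-V/def2-TZVP gives 10.6 kcal/mol, a gap of 1.2 kcal/mol, inside the margin; since the margin is the span's longer side, a step beyond the end nearer the median can still lie inside it.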